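The forecaster could see the two structures, the bonds that change, the level, the medium and what was asked, and it could see no number of the calculation. I start where it started, with the drawing, which is what I would have on my own desk: `CC[C:8]([CH:5]=[CH2:6])=[CH2:7].N#C[C:9]#[CH:4]>>CC[C:8]1=[CH:5][CH2:6][CH:4]=[C:9](C#N)[CH2:7]1`. The step drawn here, read from left to right, is a Diels-Alder reaction with an alkyne as the dienophile. Partner A is `[CH2:6]=[CH:5][C:8](=[CH2:7])CC`, which bears C5, C6, C7 and C8, and partner B is `[CH:4]#[C:9]C#N`, which bears C4 and C9.

Reading the drawing is simple enough. Partner A has a four-carbon chain running C7, C8, C5, C6, with double bonds at C8-C7 and C6-C5 and an ethyl group on C8. Partner B is a short straight chain: C4 carries a hydrogen, C9 carries the cyano group, and the two are joined by a triple bond. Two bonds form, C6-C4 and C7-C9, and a six-membered ring closes. In the product, C5-C8 has risen to a double bond, while C6-C5 and C8-C7 have dropped to single bonds. C4-C9 ends up as a ring double bond, and C9 keeps its cyano group.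

The forecaster reasoned that the ethyl group would act as a weak donor and enlarge the diene's occupied frontier orbital at C7. It reasoned that the cyano group would lower the alkyne's empty frontier orbital and concentrate it on C4. The best electronic match would pair C7 with C4. The forecaster judged that the pairing drawn here, C7 with C9 and C6 with C4, would get less help from this polarization. It also expected an alkyne to demand more distortion than an alkene, with its substituents having to bend out of line. From this the forecaster concluded that the barrier should sit somewhat above the range for an activated alkyne adding to a simple alkyl diene.

On the lengths, the forecaster expected an uneven transition state. It reasoned that the bond to the unsubstituted, more electrophilic C4 should be further advanced, so C6-C4 should be the shorter one. C7-C9 should lag, with C9 expected to be the less electrophilic end. Both distances should still be far from final single-bond lengths, and the forecaster expected a clearly exothermic reaction. It concluded that the transition state should be early.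

Now the calculation, beginning with the geometry. The optimised transition state has a C6-C4 distance of 2.14 Å at the transition state. The forecast of 2.15 Å for C6-C4 turned out 0.01 Å too long, which counts as a hit. For the bond from C7 to the carbon bearing the cyano group, the same structure has a C7-C9 distance of 2.51 Å. The forecast of 2.35 Å for C7-C9 turned out 0.16 Å too short. The product has a C6-C4 distance of 1.50 Å at the product end of the path and a C7-C9 distance of 1.51 Å.

Now for the energy side of the step: what follows is electronic energy at ωB97M-V/def2-TZVP on geometries from B3LYP-D3(BJ)/def2-SVP in the gas phase, with each barrier counted from the separated molecules, wherever nothing else is named. A useful way in is the price of bending the two partners into shape, set against what they get back from each other: the 14.9 kcal/mol of electronic energy to distort partner A, the 11.1 kcal/mol of electronic energy to distort partner B and the electronic interaction energy of -13.4 kcal/mol between them add up to the barrier of 12.6 kcal/mol in electronic energy above the separated molecules at B3LYP-D3(BJ)/def2-SVP in the gas phase. For the height of the step, the main figure is a barrier that comes to 19.0 kcal/mol in electronic energy above the separated molecules at ωB97M-V/def2-TZVP//B3LYP-D3(BJ)/def2-SVP in the gas phase. The blind forecast of 21.0 kcal/mol for the barrier in electronic energy above the separated molecules at ωB97M-V/def2-TZVP//B3LYP-D3(BJ)/def2-SVP in the gas phase turned out 2.0 kcal/mol too high, which counts as a hit. Across the whole step the calculation reports a reaction energy of -69.2 kcal/mol in electronic energy between the separate, relaxed molecules of the two sides at ωB97M-V/def2-TZVP//B3LYP-D3(BJ)/def2-SVP in the gas phase.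

Next come the bonds themselves, and the charges are IAO charges and the bond orders are of Wiberg's kind, in the IAO basis, at B3LYP-D3(BJ)/def2-SVP. The two forming bonds carry a bond order of 0.36 for C6-C4 at the transition state and a bond order of 0.20 for C7-C9. In the chain of partner A the calculation has a bond order of 1.27 for C5-C8, a bond order of 1.54 for C6-C5 and a bond order of 1.61 for C8-C7. Partner B's triple bond comes with a bond order of 2.39 for C4-C9. How far have the new bonds come? C6-C4 has covered 34% of the way to its product bond order, and C7-C9 has covered 20% of the way to its product bond order. On average the two forming bonds stand at 27% of their change in bond order. Along the path the bonds change in one stage. As for where the transition state sits on the path, the blind forecast that the transition state would be early holds: the saddle point is early.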